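In `C/[N+:1]([CH2-:8])=[CH:2]\C#N.CO[C:6](C)=[CH2:7]>>CO[C@:6]1(C)[C@H:2](C#N)[N:1](C)[CH2:8][CH2:7]1` the bonds that have to be made are C2-C6 and C8-C7, and the drawing breaks none. As drawn, from left to right, this step is a 1,3-dipolar cycloaddition of an azomethine ylide to an alkene. The ylide `[CH2-:8]/[N+:1](C)=[CH:2]/C#N` carries a formal positive charge on N1 and a formal negative charge on C8, a methylene end. N1 also bears a methyl group and is joined by a double bond to C2, which holds one hydrogen and a cyano group. The alkene `[CH2:7]=[C:6](C)OC` has a methoxy group and a methyl group on C6, while C7 is a methylene end. C6-C7 drops to a single bond. The new bond C2-C6 joins the carbon with the cyano group to the carbon with the methoxy group, and the new bond C8-C7 joins the two methylene ends. The product `CO[C@@:6]1(C)[CH2:7][CH2:8][N:1](C)[C@H:2]1C#N` is a neutral five-membered ring of N1, C2, C6, C7 and C8, in which the double bond at N1 has become a single bond. C2 and C6 are both drawn as stereocentres.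

Every barrier is taken from the separated molecules; a solvent model enters by single points alone, on the geometries optimised in the gas phase; all barriers rest on electronic energies from B3LYP-D3(BJ)/def2-SVP. For this step a barrier of 3.6 kcal/mol in the gas phase stands beside one of 5.2 kcal/mol in a conductor-like polarizable continuum model of toluene; that makes a shift of +1.6 kcal/mol. Looking at all 112 counted steps of this class, the same change of medium shifts the barrier by +1.3 kcal/mol in the median, and by +1.0 kcal/mol to +1.9 kcal/mol in eight of ten; this step belongs to those counted and lies within that span. For a further step that belongs to this class, to get the barrier in the conductor-like model of toluene, add 1.3 kcal/mol to the one in the gas phase, the margin being 0.6 kcal/mol, the farthest that the span runs from its median; what the margin covers is the shift's spread among the counted steps, not a model's error. Carried out on this step, the rule gives 3.6 kcal/mol plus 1.3 kcal/mol, that is 4.9 kcal/mol; computed in the conductor-like model of toluene, the barrier is 5.2 kcal/mol; the two lie 0.3 kcal/mol apart, inside the margin; the barrier in the gas phase, left as it is, lies 1.6 kcal/mol from the value computed in the conductor-like model of toluene.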